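`C1[CH:9]=[CH:7][C:4](=[O:6])[NH:2]1`

Two bonds carry this rearrangement: N2-C9 forms and C4-N2 breaks. The starting lactam `O=C1C=CCN1`, written with labels as `C1[CH:9]=[CH:7][C:4](=[O:6])[NH:2]1`, is a five-membered ring in which N2 is bonded to the carbonyl carbon C4, C4 to C7, and C7 to C9 through a double bond. In the product `C1[C@H:9]([CH:7]=[C:4]=[O:6])[NH:2]1` the nitrogen has left C4 and is attached to C9, so a three-membered ring containing N2 and C9 has closed, and the chain C7, C4, O6 hangs from C9 as a cumulated unit. Read from the drawn structures, C9-C7 drops to a single bond and C4-C7 rises to a double bond. At the saddle point the reacting atoms N2, C4, C7 and C9 form a ring of four atoms.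

The nitrogen thus moves from one end of a three-carbon unit to the other, and an amide is exchanged for a small ring and a cumulated carbonyl unit. How high is the barrier for such a shift, and where does the product lie against the lactam? And how does each number respond when the same stationary points are evaluated at another level?

As to conventions, energies are given in electronic energy at B3LYP-D3(BJ)/def2-SVP in the gas phase, unless something else is named, and a barrier is counted from the minimum at the reactant end of the path. For the step at the level of the geometries, the calculation gives an 83.1 kcal/mol barrier in electronic energy above the minimum at the reactant end of the path at B3LYP-D3(BJ)/def2-SVP in the gas phase. The accompanying energy change is a 50.6 kcal/mol reaction energy in electronic energy between the minima at the two ends of the path at B3LYP-D3(BJ)/def2-SVP in the gas phase.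

The nearest variant in name omits the dispersion term, and for it the calculation gives an 82.9 kcal/mol barrier in electronic energy above the minimum at the reactant end of the path at B3LYP/def2-SVP//B3LYP-D3(BJ)/def2-SVP in the gas phase. Stated as a shift, at B3LYP-D3(BJ)/def2-SVP, in electronic energy, the D3(BJ) dispersion term moves the barrier, counted from the minimum at the reactant end of the path, by 0.2 kcal/mol, which counts as about the same. Between the two end points the same variant yields a 49.7 kcal/mol reaction energy in electronic energy between the minima at the two ends of the path at B3LYP/def2-SVP//B3LYP-D3(BJ)/def2-SVP in the gas phase.

The remaining level changes both the density functional and the basis set. For the energy change of the step it yields a 44.8 kcal/mol reaction energy in electronic energy between the minima at the two ends of the path at M06-2X/def2-TZVP//B3LYP-D3(BJ)/def2-SVP in the gas phase. For the climb to the saddle point the calculation gives an 83.1 kcal/mol barrier in electronic energy above the minimum at the reactant end of the path at M06-2X/def2-TZVP//B3LYP-D3(BJ)/def2-SVP in the gas phase. Set against the level of the geometries, in electronic energy in the gas phase, the change from B3LYP-D3(BJ)/def2-SVP to M06-2X/def2-TZVP//B3LYP-D3(BJ)/def2-SVP moves the barrier, counted from the minimum at the reactant end of the path, by 0.0 kcal/mol, which counts as about the same.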